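Question: for the loss of dihydrogen from `[OH:4][N:1]=[C:8]1CC[CH2:6]1`, how does the barrier depend on the level at which the energy of the saddle point and the neighbouring minima is evaluated?

Answer. One new bond is needed, H4-H6, which forms between the two departing hydrogen atoms. To set these atoms free, C6-H6 breaks at the ring carbon next to the oxime carbon, and O4-H4 breaks at the hydroxyl group. The skeleton between them is redrawn in the same step. C8-C6 rises to a double bond inside the four-membered carbon ring, N1-C8 drops to a single bond, and O4-N1 rises to a double bond. With labels the step is written `C1C[CH2:6][C:8]1=[N:1][OH:4]>>[H][H].C1C[CH:6]=[C:8]1[N:1]=[O:4]`, and the products are `[H][H]` and the nitroso compound `[O:4]=[N:1][C:8]1=[CH:6]CC1`. At the saddle point the reacting atoms H6, C6, C8, N1, O4 and H4 form a ring of six atoms.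

The structures tell which bonds change, and they leave the energy open. How high is the climb to this saddle point? How much of it is returned on the way to the products? And by how much does each answer move when the same geometries are evaluated at another level? A convention comes before any number: the level is B3LYP-D3(BJ)/def2-SVP in the gas phase and the energies are given in electronic energy, unless something else is named; a barrier is counted from the minimum at the reactant end of the path.

For the climb, the calculation gives one value per level: the barrier in electronic energy above the minimum at the reactant end of the path in the gas phase, always with the saddle point and the minima on both sides as optimised at B3LYP-D3(BJ)/def2-SVP, comes to 68.1 kcal/mol at B3LYP-D3(BJ)/def2-SVP, 69.3 kcal/mol at B3LYP/def2-SVP, 77.3 kcal/mol at M06-2X/def2-TZVP and 75.8 kcal/mol at ωB97M-V/def2-TZVP.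

The reaction energies come next, in the same order of levels. At the geometry's own level the calculation gives a reaction energy in electronic energy between the minima at the two ends of the path at B3LYP-D3(BJ)/def2-SVP in the gas phase that comes to 50.9 kcal/mol. With the dispersion term left out it gives a reaction energy in electronic energy between the minima at the two ends of the path at B3LYP/def2-SVP//B3LYP-D3(BJ)/def2-SVP in the gas phase that comes to 50.3 kcal/mol. The third level yields a reaction energy in electronic energy between the minima at the two ends of the path at M06-2X/def2-TZVP//B3LYP-D3(BJ)/def2-SVP in the gas phase that comes to 53.7 kcal/mol. The fourth yields a reaction energy in electronic energy between the minima at the two ends of the path at ωB97M-V/def2-TZVP//B3LYP-D3(BJ)/def2-SVP in the gas phase that comes to 53.0 kcal/mol.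

What remains is the shift of the barrier against the geometry's own level. As for the dispersion term, the calculation finds that at B3LYP-D3(BJ)/def2-SVP, in electronic energy, the D3(BJ) dispersion term lowers the barrier, counted from the minimum at the reactant end of the path, by 1.2 kcal/mol. For the third level it finds that going from B3LYP-D3(BJ)/def2-SVP to M06-2X/def2-TZVP//B3LYP-D3(BJ)/def2-SVP, in electronic energy in the gas phase, raises the barrier, counted from the minimum at the reactant end of the path, by 9.2 kcal/mol. For the fourth level it finds that going from B3LYP-D3(BJ)/def2-SVP to ωB97M-V/def2-TZVP//B3LYP-D3(BJ)/def2-SVP, in electronic energy in the gas phase, raises the barrier, counted from the minimum at the reactant end of the path, by 7.6 kcal/mol.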